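`Br[C:5]([CH:3]=[CH2:1])=[CH2:4].C/[N:7]=[CH:2]/c1cccc(C#N)c1`

Two new bonds to make: C1-C2 and C4-N7, as drawn in `Br[C:5]([CH:3]=[CH2:1])=[CH2:4].C/[N:7]=[CH:2]/c1cccc(C#N)c1>>C[N:7]1[CH2:4][C:5](Br)=[CH:3][CH2:1][C@@H:2]1c1cccc(C#N)c1`. C1 and C4 are the two methylene ends of the diene `[CH2:1]=[CH:3][C:5](=[CH2:4])Br`, with bromine on C5. C2 and N7 are the carbon and nitrogen of the imine `C/[N:7]=[CH:2]/c1cccc(C#N)c1`: C2 carries the benzene ring with the cyano group, and N7 carries the methyl group. In the same step, C1-C3 drops to a single bond, C5-C4 drops to a single bond, C2-N7 drops to a single bond, and C3-C5 rises to a double bond.

The diene offers two ends and the imine offers two ends, so the pairing can also go the other way round. Then C4-C2 and C1-N7 are the new bonds, as in `Br[C:5]([CH:3]=[CH2:1])=[CH2:4].C/[N:7]=[CH:2]/c1cccc(C#N)c1>>C[N:7]1[CH2:1][CH:3]=[C:5](Br)[CH2:4][C@@H:2]1c1cccc(C#N)c1`. Here too C1-C3, C5-C4 and C2-N7 drop to single bonds and C5-C3 rises to a double bond. The pairing with C1-C2 ends in `C[N:7]1[CH2:4][C:5](Br)=[CH:3][CH2:1][C@@H:2]1c1cccc(C#N)c1`, and this orientation goes by the name para. The pairing with C4-C2 ends in `C[N:7]1[CH2:1][CH:3]=[C:5](Br)[CH2:4][C@@H:2]1c1cccc(C#N)c1`, and this one goes by the name meta. Both products hold a six-membered ring with one nitrogen in it. In both, bromine stands on C5, and C5 is double-bonded to C3.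

Each orientation comes in an endo and an exo form, which gives four paths: endo para, exo para, endo meta, exo meta. In all four, the reacting atoms form a ring of six atoms at the transition state. Note for later: endo and exo share one bond list within an orientation, so their names are all that separates those pairs here.

One convention for these notes: by bond order is meant the Wiberg bond order in the IAO basis, at B3LYP-D3(BJ)/def2-SVP. Open questions, then. How far have the new bonds come at each transition state? Which of the two has come further? Which path has the smallest barrier? Do the two products differ in reaction energy?

Take endo para. The optimised structure has lengths of 2.50 Å for C1-C2 and 1.87 Å for C4-N7 at the transition state of the endo para path, and on average the two forming bonds stand at 39% of their change in bond order. Exo para makes the same bonds: its saddle point has lengths of 2.75 Å for C1-C2 and 1.84 Å for C4-N7 at the transition state of the exo para path, and on average the two forming bonds stand at 36% of their change in bond order.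

Now the meta orientation, with C4-C2 and C1-N7 as the new bonds. Endo meta shows lengths of 2.62 Å for C4-C2 and 1.83 Å for C1-N7 at the transition state of the endo meta path, and on average the two forming bonds stand at 38% of their change in bond order. Exo meta shows lengths of 2.67 Å for C4-C2 and 1.86 Å for C1-N7 at the transition state of the exo meta path, and on average the two forming bonds stand at 36% of their change in bond order.

Now the heights, for which all four paths start from the same two molecules. Convention again: energies are given in electronic energy at ωB97M-V/def2-TZVP//B3LYP-D3(BJ)/def2-SVP in the gas phase and a barrier is counted from the separated molecules, unless something else is named. In the calculation, in rising order of the barrier in electronic energy above the separated molecules at ωB97M-V/def2-TZVP//B3LYP-D3(BJ)/def2-SVP in the gas phase: the exo meta path, 20.8 kcal/mol; the exo para path, 22.0 kcal/mol, and the endo meta path, 22.1 kcal/mol, about the same; the endo para path, 25.1 kcal/mol.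

On the orientation question, the exo meta path is favoured over the exo para path, of the paths computed. In numbers, the barrier in electronic energy above the separated molecules at ωB97M-V/def2-TZVP//B3LYP-D3(BJ)/def2-SVP in the gas phase of the exo meta path lies 1.2 kcal/mol below that of the exo para path. Within the meta orientation, the barrier in electronic energy above the separated molecules at ωB97M-V/def2-TZVP//B3LYP-D3(BJ)/def2-SVP in the gas phase of the exo meta path lies 1.3 kcal/mol below that of the endo meta path. The whole set spans a range of 4.3 kcal/mol between the lowest and the highest value of the barrier in electronic energy above the separated molecules at ωB97M-V/def2-TZVP//B3LYP-D3(BJ)/def2-SVP in the gas phase in the series.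

Do the products differ in reaction energy? In rising order of the reaction energy in electronic energy between the separate, relaxed molecules of the two sides at ωB97M-V/def2-TZVP//B3LYP-D3(BJ)/def2-SVP in the gas phase: the endo meta path, -33.8 kcal/mol, and the exo meta path, -33.8 kcal/mol, and the endo para path, -33.3 kcal/mol, and the exo para path, -33.3 kcal/mol, about the same.

Back to the saddle points. Which new bond has come further on each path? In the para orientation, at the transition state of the endo para path, C4-N7 is further along than C1-C2, and at the transition state of the exo para path, C4-N7 is further along than C1-C2. In the meta orientation, at the transition state of the endo meta path, C1-N7 is further along than C4-C2, and at the transition state of the exo meta path, C1-N7 is further along than C4-C2.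

How evenly do the two new bonds share the work? In rising order of the synchronicity at the transition state: the exo para path, 0.48, and the endo meta path, 0.51, and the exo meta path, 0.53, about the same; the endo para path, 0.60.

And where does each saddle point sit along its path? The transition state is early in all four paths.

One more pair for later reference, on the two exo paths. I note a barrier on the exo meta path of 14.0 kcal/mol in electronic energy above the separated molecules at B3LYP-D3(BJ)/def2-SVP in the gas phase. Beside it stands a barrier on the exo para path of 14.4 kcal/mol in electronic energy above the separated molecules at B3LYP-D3(BJ)/def2-SVP in the gas phase.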